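As drawn, the groups at the reacting atoms can be named one by one. In the nitrile sulfide `COCc1ccc([C:9]#[N+:8][S-:2])cc1`, the carbon C9 carries a benzene ring, and that ring bears a methoxymethyl group in the para position. The other neighbour of C9 is N8, and N8 is joined to the terminal sulfur S2. The structure places a formal positive charge on N8 and a formal negative charge on S2, and S2 carries no substituent. The partner is chloroacetylene `Cl[C:7]#[CH:4]`, an alkyne of two carbons. Its carbon C7 bears the chlorine atom, and its carbon C4 bears the hydrogen atom.

The reaction `COCc1ccc([C:9]#[N+:8][S-:2])cc1.Cl[C:7]#[CH:4]>>COCc1ccc(-[c:9]2[n:8][s:2][c:7](Cl)[cH:4]2)cc1` joins the two molecules at both ends of the three-atom chain C9, N8, S2. The new bond C9-C4 forms between the carbon that bears the benzene ring and the alkyne carbon that bears hydrogen. The new bond S2-C7 forms between the sulfur and the alkyne carbon that bears chlorine. C9-N8 and C4-C7, each drawn as a triple bond in the reactants, stand as bonds of the new ring in the product.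

The product is the isothiazole `COCc1ccc(-[c:9]2[cH:4][c:7](Cl)[s:2][n:8]2)cc1`, and its new ring has five atoms. Its ring atoms run C9, N8, S2, C7, C4 and back to C9. The benzene ring stays on C9, which now stands between N8 and C4. The chlorine atom stays on C7, which now stands between S2 and C4. The hydrogen atom stays on C4, between C9 and C7. The methoxymethyl group keeps its para position on the benzene ring, as drawn in the reactant.

For this reaction's class there is a card, counted over 41 reactions that we computed ourselves; as drawn, each is a 1,3-dipolar cycloaddition of a nitrile sulfide to an alkyne, and each has a path that joins its two ends; all of them are computed here along the path that bonds the substituted carbon of the alkyne to the sulfur end of the dipole, and pair a nitrile sulfide with a terminal alkyne; the same holds of this reaction, which is not one of them. At ωB97M-V/def2-TZVP//B3LYP-D3(BJ)/def2-SVP in the gas phase, all energies are electronic; a barrier counts from the separated molecules. Eight of ten barriers of the card lie between 5.6 kcal/mol and 11.5 kcal/mol; the median, 8.4 kcal/mol, is the estimate for this reaction. Tried on its own members, each left out in turn, the median of the others misses the calculated barrier by 1.9 kcal/mol on the mean; 44% of these estimates lie within two kcal/mol. This reaction's calculated barrier is 12.3 kcal/mol. This barrier lies over the upper end of the span in which eight of ten of the card's barriers lie. The estimate missed by 3.9 kcal/mol, too low; that is larger than the card's mean error of 1.9 kcal/mol. At the saddle point, C9-C4 measures 2.16 Å to 2.36 Å in eight of ten of the card's reactions; the estimate, their median, is 2.24 Å, the calculated length 2.32 Å, 0.08 Å apart; S2-C7 measures 2.71 Å to 3.32 Å in eight of ten of the card's reactions; the estimate, their median, is 2.85 Å, the calculated length 2.75 Å, 0.10 Å apart. S2-C7 is the longer of the two forming bonds in the card's estimate and in the calculation alike. By how far its bonds have changed, this is an early transition state.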